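`C[SiH:7](C)[O:3]/[CH:8]=[CH:5]\[CH:9]=[N:1]\C1CC1`

The two structures differ at one position: the group on N1 is cyclopropyl in `C[SiH:7](C)[O:3]/[CH:8]=[CH:5]\[CH:9]=[N:1]\C1CC1` and dimethoxymethyl in `COC(/[N:1]=[CH:9]/[CH:5]=[CH:8]\[O:3][SiH:7](C)C)OC`. The rest of the molecule is shared. In each, Si7 bears two methyl groups and one hydrogen and sits on O3, and the three-carbon chain C8, C5, C9 links O3 to N1. In labelled form the cyclopropyl member runs `C[SiH:7](C)[O:3]/[CH:8]=[CH:5]\[CH:9]=[N:1]\C1CC1>>C[SiH:7](C)[N:1](C1CC1)/[CH:9]=[CH:5]\[CH:8]=[O:3]`. The dimethoxymethyl member makes the same changes: N1-Si7 forms and O3-Si7 breaks in the same step. Along the chain, C8-O3 and C9-C5 rise to double bonds, while N1-C9 and C5-C8 drop to single bonds. The varied group thus sits directly on an atom that gains a bond.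

What does the change at N1 do to the barrier? Does it touch the new bond at N1 alone, or also the bond being given up at O3? What happens to the charge on N1, and where does the step end?

What follows is electronic energy at ωB97M-V/def2-TZVP on geometries from B3LYP-D3(BJ)/def2-SVP in the gas phase wherever nothing else is named, with each barrier counted from the reactant at its lowest located minimum. For the barrier itself, from the cyclopropyl member to the dimethoxymethyl member the barrier in electronic energy above the reactant at its lowest located minimum at ωB97M-V/def2-TZVP//B3LYP-D3(BJ)/def2-SVP in the gas phase goes down by 2.8 kcal/mol, from 8.0 kcal/mol to 5.2 kcal/mol.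

Now the transition states. The charges are IAO charges and the bond orders are of Wiberg's kind, in the IAO basis, at B3LYP-D3(BJ)/def2-SVP. The group stands on N1. The bond to ask about next is N1-Si7, and the one to set beside it is O3-Si7. How do these two compare within each member? In the calculation, at the transition state of the cyclopropyl member, N1-Si7 is further along than O3-Si7, and at the transition state of the dimethoxymethyl member, N1-Si7 is further along than O3-Si7. As for the place of the saddle point along the path, the transition state is central in both members. Set side by side, the two members are about the same in the share of its change in bond order that N1-Si7 has made, the share of its change in bond order that O3-Si7 has made, the charge on O3 and the charge on Si7, all at the transition state.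

That leaves the atom carrying the group. What charge does N1 hold in each member? The charge on N1 at the transition state of the cyclopropyl member, -0.27 e, is more positive than that at the transition state of the dimethoxymethyl member, -0.31 e.

The step ends with silicon on N1 and a carbonyl group at C8. For this end point, the reaction energy in electronic energy between the separate, relaxed molecules of the two sides at ωB97M-V/def2-TZVP//B3LYP-D3(BJ)/def2-SVP in the gas phase for the cyclopropyl member, 2.6 kcal/mol, is higher than that for the dimethoxymethyl member, 0.0 kcal/mol.

Turning back to the barrier, the barrier in electronic energy above the reactant at its lowest located minimum at B3LYP-D3(BJ)/def2-SVP in the gas phase for the dimethoxymethyl member, 4.6 kcal/mol, is lower than that for the cyclopropyl member, 6.0 kcal/mol.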